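What happens to the bonds in `C[C@@]12C(=O)C[C@@H:8]1[NH:9]2>>C[C@@]12C(=O)C[C-:8]1[NH2+:9]2`, and how high is the barrier of this step?

N9-H8 has to be made and C8-H8 has to be broken. This step is classed by the bonds that change in it: a hydrogen-nitrogen bond forms and a carbon-hydrogen bond breaks; the other members are steps that start from one molecule, taken from two public data sets and computed anew, that share this pattern. Membership goes by the changing bonds and by which of them share an atom, not by what else the molecule bears; the largest member has 9 non-hydrogen atoms.

Start with the reactant, `C[C@]12[NH:9][C@H:8]1CC2=O`, which consists of two fused rings. Its three-membered ring holds N9, C8 and a quaternary carbon that carries a methyl group. Its four-membered ring holds that same quaternary carbon, a ketone carbonyl carbon, a methylene carbon and C8. The two rings share the bond between C8 and the quaternary carbon. C8 is bonded to four atoms: N9, the quaternary carbon, the methylene carbon and H8. N9 is a neutral nitrogen, bonded to C8, to the quaternary carbon and to one hydrogen of its own. C8 and N9 are directly bonded to each other, and H8 stands on the first of these atoms in the reactant and on the second in the product. In the product, `C[C@]12[NH2+:9][C-:8]1CC2=O`, the new N9-H8 bond gives N9 two hydrogens and a formal positive charge, and C8, bonded to N9, the quaternary carbon and the methylene carbon, bears a formal negative charge. The two formal charges stand on adjacent ring atoms, and the molecule as a whole is neutral.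

The two barriers are taken from the minimum at the reactant end of the path; one level serves throughout, B3LYP-D3(BJ)/def2-SVP, for geometries and harmonic frequencies too; free energies are for an ideal gas at 1 atm, 298.15 K; in this class one molecule passes through the saddle point. The Gibbs free energy of activation is the electronic barrier plus the changes in zero-point energy and thermal enthalpy, plus the entropy term, which is minus the temperature times the change in entropy. This step has an electronic barrier of 65.7 kcal/mol; in free energy it stands at 62.0 kcal/mol: a correction of -3.7 kcal/mol. Among 197 steps of this class the correction runs from -4.4 kcal/mol to -3.0 kcal/mol in four cases of five, with -3.7 kcal/mol as its median; the step told here lies inside that range. Taking 3.7 kcal/mol off the electronic barrier of each of these steps gave the one in free energy to within 0.7 kcal/mol in at least four cases in five: the margin to keep. Applied here the rule yields 62.0 kcal/mol, the calculation 62.0 kcal/mol; that leaves 0.0 kcal/mol, which is inside the margin.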